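Which bonds change in the step `CC[C@@:2]1(c2ncco2)[CH2:8][C:7](=O)[O:4]1>>CC[C:2](c1ncco1)=[CH2:8].O=[C:7]=[O:4]`, and how high is its barrier? As drawn, from left to right, this step is a loss of carbon dioxide from a beta-lactone ([2+2] cycloreversion to an alkene).

The bonds to break are C8-C7 and C2-O4, the two bonds that lie opposite each other in the four-membered ring. In the same step, C8-C2 rises to a double bond and O4-C7 rises to a double bond. Each of these two pairs of atoms is already bonded in the reactant, and no bond forms between atoms that were apart.

The reactant has one molecule's worth of atoms, and the step divides them between two products. Its four-membered ring runs through C2, C8, C7 and O4, and O4 links back to C2. C7 is the carbonyl carbon: it carries an exocyclic oxygen by a double bond and has single bonds to C8 and O4. C8 is a methylene carbon with two hydrogens, standing between C2 and C7. C2 bears no hydrogen. Its four neighbours are O4, C8, an ethyl group and an oxazole ring, and it is a stereocentre as drawn. The oxazole is a five-membered ring with one nitrogen and one oxygen, attached to C2 through the ring carbon that stands between those two heteroatoms. No bond of the ethyl group or of the oxazole ring changes.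

The alkene product has the new double bond C8-C2: C8 is now a terminal methylene, and C2 bears the ethyl group and the oxazole ring and is no longer a stereocentre. C7 departs with O4 and the carbonyl oxygen as carbon dioxide, double-bonded to both oxygens.

Counted from the reactant at its lowest located minimum: electronic energies, gas phase, geometries from B3LYP-D3(BJ)/def2-SVP throughout. From M06-2X/def2-TZVP to ωB97M-V/def2-TZVP this step's barrier goes from 38.0 kcal/mol to 38.2 kcal/mol: by +0.2 kcal/mol. Eight of ten of the 167 steps of its class computed alike show a move between -1.2 kcal/mol and 0.0 kcal/mol, with a median of -0.6 kcal/mol: this step lies over the upper end of that span. A next step of this class computed alike: its barrier at M06-2X/def2-TZVP plus the class's median, give or take 0.6 kcal/mol, is what to expect at ωB97M-V/def2-TZVP: it held in eight of ten or more of these steps. On this step itself 38.0 kcal/mol with the median added gives 37.4 kcal/mol, 0.8 kcal/mol from the 38.2 kcal/mol at ωB97M-V/def2-TZVP: outside that allowance; without the median added the miss is 0.2 kcal/mol; this step is one of the 167 steps counted.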